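Which bonds change in the step `CC[N:1]=[N+:7]=[N-:2].C1COC([C:9]#[N:3])O1>>CC[n:1]1[n:7][n:2][n:3][c:9]1C1OCCO1`, and what barrier does the calculation give for it and for a next step of its class? As drawn, from left to right, this step is a 1,3-dipolar cycloaddition of an organic azide to a cyano group. In the azide `CC[N:1]=[N+:7]=[N-:2]`, an ethyl group sits on N1, and the chain of nitrogen atoms runs from N1 through N7 to N2, with a formal positive charge on N7 and a formal negative charge on N2. In `C1COC([C:9]#[N:3])O1`, C9 is the carbon of the cyano group, joined to N3 by a triple bond. Its other neighbour is a ring carbon that bears two oxygen atoms and one hydrogen, and that saturated ring has five members. Two bonds form: N1-C9 and N2-N3. N1-N7 and N7-N2 are double bonds in the azide and ring bonds in the product, and C9-N3 is a triple bond in the reactant and a ring bond in the product. What is new in the tetrazole `CC[n:1]1[n:7][n:2][n:3][c:9]1C1OCCO1` is the ring of N1, N7, N2, N3 and C9, with the ethyl group on N1 and the oxygen-bearing ring on C9. Barriers from the separated molecules, in electronic energy, in the gas phase, on geometries optimised at B3LYP-D3(BJ)/def2-SVP. This step's barrier reads 14.8 kcal/mol at B3LYP-D3(BJ)/def2-SVP and 20.3 kcal/mol at B3LYP-D3(BJ)/def2-TZVP, a move by +5.5 kcal/mol. The median move among 31 steps of its class computed alike is +5.4 kcal/mol; the middle eight tenths reach from +4.5 kcal/mol to +7.5 kcal/mol: this step lies inside that span. For a next step of this class computed alike, add the class's median to its barrier at B3LYP-D3(BJ)/def2-SVP and allow 2.1 kcal/mol either way for the barrier at B3LYP-D3(BJ)/def2-TZVP: no fewer than eight of ten counted steps lay within the allowance. Left as they are, this step's two barriers are 5.5 kcal/mol apart; with the median added the sum reads 20.2 kcal/mol and misses by 0.1 kcal/mol: within the allowance. None of the 31 steps counted is this step.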